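Take the reaction as drawn: `[O-]/C=[CH:2]/[NH+:1]=[CH2:9].[CH4:3]>>O=C[CH2:2][NH:1][CH2:9][CH3:3]`. Start with what sits on the reacting atoms. C2 carries one hydrogen and stands between N1 and a carbon that bears the negatively charged oxygen. N1 holds the formal positive charge, also carries one hydrogen, and is joined by a double bond to C9, a methylene end. The other partner, `[CH4:3]`, is methane: C3 bears four hydrogens, and H3 is one of them. Nothing but hydrogen sits on C3, and that is all you can read off this partner.

Now read the product, `[CH3:3][CH2:9][NH:1][CH2:2]C=O`, along its chain. C3 is a methyl group on C9, C9 is bound to N1, N1 to C2, and C2 to an aldehyde group. C2 carries two hydrogens there, and H3 is one of them. Neither formal charge remains. Compare the two sides atom by atom and you get the list of changes. Two bonds form, C9-C3 and C2-H3. C3-H3 breaks. C9-N1 drops to a single bond, as does the bond between C2 and the oxygen-bearing carbon, and the carbon-oxygen bond rises to a double bond.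

Two conventions for all that comes next. What follows is electronic energy at B3LYP-D3(BJ)/def2-SVP in the gas phase wherever nothing else is named, with each barrier counted from the complex of the two partners. Also, the bond orders are of Wiberg's kind, in the IAO basis. Along the path the bonds change in one stage.

Now walk the path from the reactant end, and keep your eye on C9-C3, C2-H3 and C3-H3. At 27% of the stretch of the path in which the bonds change the electronic energy at B3LYP-D3(BJ)/def2-SVP in the gas phase is 34.0 kcal/mol above the complex of the two partners, with C9-C3 at 2.38 Å (bond order 0.14), C2-H3 at 1.72 Å (0.14), C3-H3 at 1.13 Å (0.81).

Where does the transition state lie? The transition state comes at 43% of the stretch of the path in which the bonds change. How far along is that point? Judged by how far the bond changes have come, the transition state is central. How high does it stand? In the calculation the climb comes out as a barrier in electronic energy above the complex of the two partners at B3LYP-D3(BJ)/def2-SVP in the gas phase that comes to 44.5 kcal/mol. Beside it stands a barrier in electronic energy above the complex of the two partners at ωB97M-V/def2-TZVP//B3LYP-D3(BJ)/def2-SVP in the gas phase that comes to 43.3 kcal/mol.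

Go on along the path and look again at C9-C3, C2-H3 and C3-H3, the same three bonds as at the start of your walk. At 76% of the stretch of the path in which the bonds change the electronic energy at B3LYP-D3(BJ)/def2-SVP in the gas phase is 21.0 kcal/mol above the complex of the two partners, with C9-C3 at 2.13 Å (bond order 0.82), C2-H3 at 1.10 Å (0.86), C3-H3 at 1.94 Å (0.05). At 76% of that stretch the path is not yet at its end: the energy there lies 50.6 kcal/mol above the minimum at the product end of the path. The calculation gives a reaction energy in electronic energy between the minima at the two ends of the path at B3LYP-D3(BJ)/def2-SVP in the gas phase that comes to -29.6 kcal/mol.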